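Notes on this one, for later. The forecaster saw the structures, the bonds that change, the level, the medium and what was asked, and it saw no number of the calculation. The step as drawn: `CCCC[N:8](C)C.C#C[CH2:4][Br:2]>>C#C[CH2:4][N+:8](C)(C)CCCC.[Br-:2]`. As drawn, from left to right, this step is a Menshutkin reaction (an amine with an alkyl halide). Partner A is `CCCC[N:8](C)C`, which bears N8, and partner B is `C#C[CH2:4][Br:2]`, which bears Br2 and C4.

Reading the drawing: N8 carries a butyl group and two methyl groups. C4 is a methylene group between the triple bond and Br2. N8-C4 forms and C4-Br2 breaks.

Now the forecast, in short. The forecaster reasoned that N8 would attack C4 from the side opposite Br2 and expel bromide. It reasoned that the neighbouring triple bond should lower the barrier. The forecaster judged that bromide should be a good leaving group. It thought that the polar medium should stabilise the separating charges. The forecaster reasoned that bringing two molecules into one transition state should carry a cost in free energy, and that this cost should belong in its barrier. At the saddle point, C4-Br2 should be stretched past its normal length, and N8-C4 should still be long. The forecaster pictured the crossing as roughly synchronous. The forecaster concluded that the transition state would be central.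

On to the calculation, energies first. Barriers are counted from the separated molecules; the geometries were optimised in that medium too; unless something else is named they are given in free energy (harmonic, 1 atm), in a conductor-like polarizable continuum model of acetonitrile, at ωB97M-V/def2-TZVP//B3LYP-D3(BJ)/ma-def2-SVP (with p functions on hydrogen). For the whole step, the calculation gives a reaction energy of -16.5 kcal/mol in free energy (harmonic, 1 atm) between the separate, relaxed molecules of the two sides at ωB97M-V/def2-TZVP//B3LYP-D3(BJ)/ma-def2-SVP (with p functions on hydrogen) in a conductor-like polarizable continuum model of acetonitrile. The climb to the saddle point comes out as a barrier of 21.6 kcal/mol in free energy (harmonic, 1 atm) above the separated molecules at ωB97M-V/def2-TZVP//B3LYP-D3(BJ)/ma-def2-SVP (with p functions on hydrogen) in a conductor-like polarizable continuum model of acetonitrile. The blind forecast of 20.0 kcal/mol for the barrier in free energy (harmonic, 1 atm) above the separated molecules at ωB97M-V/def2-TZVP//B3LYP-D3(BJ)/ma-def2-SVP (with p functions on hydrogen) in a conductor-like polarizable continuum model of acetonitrile was 1.6 kcal/mol too low, which counts as a hit.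

The breaking bond comes next. Partner B starts with C4-Br2 measuring 2.02 Å at the reactant end of the path. Then comes C4-Br2 measuring 2.40 Å at the transition state. The forecast of 2.40 Å for C4-Br2 was exactly right, which counts as a hit.

Now the new bond. The product has N8-C4 measuring 1.52 Å at the product end of the path. The optimised saddle point has N8-C4 measuring 2.36 Å at the transition state. The forecast of 2.10 Å for N8-C4 was 0.26 Å too short. That structure also has an angle N8-C4-Br2 of 165° at the transition state.

What does this geometry cost each partner? The electronic distortion energy of partner A at B3LYP-D3(BJ)/ma-def2-SVP (with p functions on hydrogen) in a conductor-like polarizable continuum model of acetonitrile, 0.9 kcal/mol, is smaller than that of partner B, 12.3 kcal/mol. Against that stands an electronic interaction energy of -11.6 kcal/mol between the two distorted partners at the transition state at B3LYP-D3(BJ)/ma-def2-SVP (with p functions on hydrogen) in a conductor-like polarizable continuum model of acetonitrile. Turning to the frontier orbitals of the two partners, the gap from the HOMO of partner B to the LUMO of partner A at B3LYP-D3(BJ)/ma-def2-SVP (with p functions on hydrogen), 8.1 eV, is larger than the gap from the HOMO of partner A to the LUMO of partner B at B3LYP-D3(BJ)/ma-def2-SVP (with p functions on hydrogen), 4.2 eV.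

Next, the electrons. Bond orders are Wiberg bond orders in the IAO basis and charges are IAO charges, at B3LYP-D3(BJ)/ma-def2-SVP (with p functions on hydrogen). Partner A has given up 0.26 e of charge at the transition state, and partner B has taken up 0.26 e of charge at the transition state. Br2 carries a charge of -0.14 e on Br2 at the reactant end of the path and a charge of -0.51 e on Br2 at the transition state.

How far have the bonds come at the saddle point? The optimised structure has a bond order of 0.24 for N8-C4 and a bond order of 0.53 for C4-Br2. N8-C4 stands at 24% of its change in bond order. C4-Br2 stands at 42% of its change in bond order. Along the path the bonds change in one stage. On average the two forming and breaking bonds stand at 33% of their change in bond order at the transition state. The blind forecast that the transition state would be central does not hold: the saddle point is early.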